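Start at the reactant end of the path, before any bond has started to change, with `C[C@@H:3]1[O:2][CH:7]=[C:4]1c1ccoc1`. The molecule is built on a four-membered ring that holds one oxygen and three carbons. Walk round it from the oxygen: O2 is bonded to C3 and to C7, C3 is bonded to C4, and C7 and C4 are joined by the one double bond of the ring. C3 is the saturated ring carbon. It is a stereocentre and carries a methyl group and one hydrogen. C7 carries one hydrogen and no other group. C4 carries no hydrogen; its substituent is a furan ring, attached through a ring carbon that is not bonded to the furan oxygen. The furan ring is therefore bonded directly to one end of the ring double bond, and C3 is its neighbour across C4.

The step as drawn runs `C[C@@H:3]1[O:2][CH:7]=[C:4]1c1ccoc1>>C/[CH:3]=[C:4](\c1ccoc1)[CH:7]=[O:2]`. The step drawn here, read from left to right, is a four-electron ring opening of a 2H-oxete.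

Now read the two sides atom by atom. All the change lies among O2, C3, C4 and C7. The methyl group and the furan ring are carried along, and no bond inside either of them is on the list of changes. O2-C3 breaks, and that opens the ring. No new connection between atoms appears in this step; the remaining three bonds of the ring stay in place and change their order. O2-C7 rises to a double bond, so C7 becomes an aldehyde carbon that still carries its one hydrogen. C4-C3 rises to a double bond, so C3 is no longer a stereocentre and now carries the methyl group, its hydrogen and the new double bond to C4. C7-C4 drops to a single bond. The product is an open-chain unsaturated aldehyde. The methyl carbon, C3, C4 and C7 make a chain of four carbons that ends in the aldehyde group, and C4 bears both the furan ring and that aldehyde group.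

A bond's progress is the share made of its change in Wiberg bond order from end to end of the path; the energies, electronic, in the gas phase, at B3LYP-D3(BJ)/def2-SVP, count from the minimum at the reactant end of the path. The step has a barrier of 23.5 kcal/mol and a reaction energy of -24.7 kcal/mol. The saddle point in numbers: O2-C3 1.98 Å (bond order 0.52). There the breaking bond has come 46% of its way; in its class, 209 steps computed alike, the median is 48% and eight of ten lie between 45% and 57%: this step lies at the lower edge of that span, within a point of its end. Of these steps the half with a reaction energy of -27.6 kcal/mol or under has its saddle points at a median of 48%, the other half at 50%: 2 points apart, the more downhill half the less far along, but step by step the tie is weak (a correlation of +0.23 between reaction energy and progress; under +0.50): in this class the two halves do not part clearly; this step is of the less downhill half. Three classes computed alike, in the order of their median reaction energies, each with that median and with the median of how far the bonds have come at its saddle points: a 1,3-dipolar cycloaddition of a nitrile imine to an alkene, 273 steps: -56.0 kcal/mol, 23%; this step's class, 209 steps: -27.6 kcal/mol, 48%; a loss of dinitrogen from a 2,5-disubstituted tetrazole to a nitrile imine, 74 steps: +20.4 kcal/mol, 68%. A next step of this step's class has 9 points to allow for around the class's median: eight of ten or more of its steps keep within that.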